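`C[C:3]#[CH:9].Cl[B:4](Cl)[Cl:6]>>C/[C:3](=[CH:9]/[B:4](Cl)Cl)[Cl:6]`

`FC(F)(F)[C:3]#[CH:9].Cl[B:4](Cl)[Cl:6]>>FC(F)(F)/[C:3](=[CH:9]/[B:4](Cl)Cl)[Cl:6]`

The two reactions drawn here belong to one class: read from left to right, each is a haloboration of an alkyne, boron and the halogen adding to one side over four centres.

The single change between the two structures is the group on C3: a methyl group in the methyl member, a trifluoromethyl group in the trifluoromethyl member. Each alkyne is a terminal one, with C9 as the end carbon bearing a hydrogen and C3 as the inner carbon of the triple bond. The partner in both reactions is boron trichloride, with B4 at its centre and three chlorines attached, one of them labelled Cl6. Two bonds form and one breaks, alike in both members: C9-B4 forms, C3-Cl6 forms and B4-Cl6 breaks. C9-C3 is drawn as a triple bond in the alkyne and as a double bond in the product. The changed group stands directly on C3, an atom that gains a bond, and next to C9; none of the bonds that form or break lies inside the group. Each product is an alkene carrying boron: C3 holds Cl6 and the changed group, while C9 holds its hydrogen and B4, which keeps two chlorines.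

The energies in both media rest on the geometries optimised in the gas phase; two barriers that lie 1.0 kcal/mol or less apart count as too close to call; the numbers compared are electronic energies at B3LYP-D3(BJ)/def2-SVP; the zero of both barriers is the separated molecules. The methyl member comes to a barrier of 9.3 kcal/mol in the gas phase, the trifluoromethyl member to one of 19.8 kcal/mol; the methyl member's is the lower by 10.5 kcal/mol. The methyl member's barrier stands at 6.0 kcal/mol and the trifluoromethyl member's at 18.8 kcal/mol in a conductor-like polarizable continuum model of toluene, a gap of 12.8 kcal/mol with the methyl member as the lower. The methyl member's barrier moves by -3.3 kcal/mol from the gas phase to the conductor-like model of toluene, the trifluoromethyl member's by -1.0 kcal/mol: the gap (the trifluoromethyl member's barrier less the methyl member's) goes from +10.5 kcal/mol to +12.8 kcal/mol and so moves by 2.3 kcal/mol. Over 50 counted pairs, made of 59 reactions of this class, barriers move by 1.9 kcal/mol in the median, gaps by 0.2 kcal/mol, each taken without its sign; in eight of ten pairs the gap moves by 1.0 kcal/mol at most; 34 of the pairs have a gap that is called in the gas phase: in the conductor-like model of toluene the order is kept in 32 of these, turned round in none and too close to call in 2; this pair is one of those counted. For a further pair of this class, the gap in the conductor-like model of toluene is usually found within 1.0 kcal/mol of the gap in the gas phase; against a gap's 0.2 kcal/mol, a barrier's own median move is 1.9 kcal/mol: twice as much or more; how true the continuum model is lies outside these numbers. Worked on this pair: a move of 2.3 kcal/mol, beyond the allowance of 1.0 kcal/mol; and the order stands: the lower barrier is the methyl member's in the gas phase and in the conductor-like model of toluene.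

How often such an estimate holds was counted on some computed cases of the class; for further cases it may hold less often.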